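Let us look at what stands on the reacting atoms in `c1coc([CH2:8][OH:9])n1.C1CC1[N:7]=[CH2:1]>>c1coc([CH:8]=[O:9])n1.C1CC1[NH:7][CH3:1]`. On the left, the alcohol has a five-membered ring with one oxygen and one nitrogen in it. The ring carbon between those two heteroatoms carries the hydroxymethyl group. In the labels, that group is C8 with H8 on it, and O9 with H9 on it. The partner is an imine with a methylene end, C1, double-bonded to N7. N7 carries a cyclopropyl group, whose ring has three carbons.

The step drawn here, read from left to right, is an uncatalysed transfer of two hydrogens from an alcohol to an imine.

Two bonds form, H8-C1 and H9-N7. Two break, H8-C8 and O9-H9. C8-O9 rises to a double bond and C1-N7 drops to a single bond.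

We have one saddle point for all this, and it is optimised, like the minima on both sides, at B3LYP-D3(BJ)/def2-SVP. Every other level we write down is a single point on those geometries. So how high is this saddle point at each level? And what does each level give for the two sides of the equation?

Unless something else is named, barriers are counted from the separated molecules and given in electronic energy, in the gas phase, at B3LYP-D3(BJ)/def2-SVP. For this step the calculation finds a barrier of 19.5 kcal/mol at B3LYP-D3(BJ)/def2-SVP in the gas phase, in electronic energy, above the separated molecules. The first single point on the board brings a barrier of 25.3 kcal/mol at B3LYP-D3(BJ)/def2-TZVP//B3LYP-D3(BJ)/def2-SVP in the gas phase, in electronic energy, above the separated molecules. Beside it we write a barrier of 21.4 kcal/mol at B3LYP-D3(BJ)/6-31G(d)//B3LYP-D3(BJ)/def2-SVP in the gas phase, in electronic energy, above the separated molecules. The next entry is a barrier of 28.8 kcal/mol at M06-2X/6-31G(d)//B3LYP-D3(BJ)/def2-SVP in the gas phase, in electronic energy, above the separated molecules. Last in this column stands a barrier of 18.6 kcal/mol at PBE0-D3(BJ)/def2-SVP//B3LYP-D3(BJ)/def2-SVP in the gas phase, in electronic energy, above the separated molecules.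

Now we turn to the products against the reactants. The geometry's own level gives a reaction energy of -6.9 kcal/mol at B3LYP-D3(BJ)/def2-SVP in the gas phase, in electronic energy, between the separate, relaxed molecules of the two sides. In the same order as before, we write a reaction energy of -5.4 kcal/mol at B3LYP-D3(BJ)/def2-TZVP//B3LYP-D3(BJ)/def2-SVP in the gas phase, in electronic energy, between the separate, relaxed molecules of the two sides. Then comes a reaction energy of -8.3 kcal/mol at B3LYP-D3(BJ)/6-31G(d)//B3LYP-D3(BJ)/def2-SVP in the gas phase, in electronic energy, between the separate, relaxed molecules of the two sides. After that stands a reaction energy of -5.8 kcal/mol at M06-2X/6-31G(d)//B3LYP-D3(BJ)/def2-SVP in the gas phase, in electronic energy, between the separate, relaxed molecules of the two sides. The column closes with a reaction energy of -6.7 kcal/mol at PBE0-D3(BJ)/def2-SVP//B3LYP-D3(BJ)/def2-SVP in the gas phase, in electronic energy, between the separate, relaxed molecules of the two sides.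

Back to the saddle point, where we set each single point against the geometry's own level, line by line in the same order.

To begin, going from B3LYP-D3(BJ)/def2-SVP to B3LYP-D3(BJ)/def2-TZVP//B3LYP-D3(BJ)/def2-SVP, in electronic energy in the gas phase, raises the barrier, counted from the separated molecules, by 5.8 kcal/mol. On the second line, going from B3LYP-D3(BJ)/def2-SVP to B3LYP-D3(BJ)/6-31G(d)//B3LYP-D3(BJ)/def2-SVP, in electronic energy in the gas phase, raises the barrier, counted from the separated molecules, by 1.9 kcal/mol. On the third, going from B3LYP-D3(BJ)/def2-SVP to M06-2X/6-31G(d)//B3LYP-D3(BJ)/def2-SVP, in electronic energy in the gas phase, raises the barrier, counted from the separated molecules, by 9.3 kcal/mol. And on the fourth, going from B3LYP-D3(BJ)/def2-SVP to PBE0-D3(BJ)/def2-SVP//B3LYP-D3(BJ)/def2-SVP, in electronic energy in the gas phase, moves the barrier, counted from the separated molecules, by 0.9 kcal/mol: the two values count as about the same.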